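`CC(=O)O[C:2]1=[C:9](C)[CH2:7][O:8][C:3](=O)[CH2:4]1>>CC(=O)O[C:2]([C:9](C)=[CH2:7])=[CH2:4].O=[C:3]=[O:8]` and `CC(C)[C:2]1=[C:9](C)[CH2:7][O:8][C:3](=O)[CH2:4]1>>CC(C)[C:2]([C:9](C)=[CH2:7])=[CH2:4].O=[C:3]=[O:8]`.

The two reactions shown share their class: either one, taken from left to right as drawn, is a retro-hetero-Diels-Alder loss of carbon dioxide from a 3,6-dihydro-2-pyranone to a diene.

One swap separates the two: the acetoxy member carries an acetoxy group on C2, and the isopropyl member carries an isopropyl group on that same carbon. The acetoxy group is joined through its oxygen, the isopropyl group through its central carbon. Left-hand side, both members: one molecule, a six-membered ring with a ring oxygen, a ring carbonyl and a ring carbon-carbon double bond. Right-hand side, both members: two molecules, an open-chain diene and carbon dioxide. The bond changes are the same in both members, so I note them once. C4-C3 breaks and C7-O8 breaks, which opens the ring and releases C3 with O8 and the carbonyl oxygen as carbon dioxide. C4-C2 rises to a double bond, C9-C7 rises to a double bond and O8-C3 rises to a double bond. C2-C9 drops to a single bond. On the left-hand side, the changed group sits on C2, itself an atom whose bonds change, and next to C4, one end of the broken C4-C3. The broken C7-O8 is further off, with C9 between C2 and C7. On the right-hand side, the group sits on C2, an inner carbon of the diene, next to the methylene end C4.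

A reaction energy is, for both members, the difference between the separate, relaxed molecules of the two sides, left-hand side subtracted from right-hand side; the structures of reactants and products were optimised once, at B3LYP-D3(BJ)/def2-SVP, and both levels use them; the four reaction energies are electronic energies, computed for the gas phase; a difference of 1.0 kcal/mol or less is too close to call; above that, the lower reaction energy is the more negative or less positive one.

The acetoxy member has a reaction energy of 2.8 kcal/mol at M06-2X/def2-TZVP, the isopropyl member one of 3.9 kcal/mol: a difference of 1.1 kcal/mol, and the acetoxy member lies lower.

Taken at ωB97M-V/def2-TZVP, the reaction energy is 2.9 kcal/mol in the acetoxy member's case and 4.1 kcal/mol in the isopropyl member's, so that the acetoxy member lies 1.2 kcal/mol lower.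

On paper, the isopropyl member's reaction forwards and the acetoxy member's backwards add up to an exchange, whose energy is the isopropyl member's reaction energy less the acetoxy member's.

Between M06-2X/def2-TZVP and ωB97M-V/def2-TZVP the shifts in reaction energy are +0.1 kcal/mol for the acetoxy member, +0.2 kcal/mol for the isopropyl member; that takes the difference from +1.1 kcal/mol to +1.2 kcal/mol: a change of 0.1 kcal/mol.

Within the class (387 counted pairs from 306 reactions), a reaction energy shifts by 0.3 kcal/mol in the median, a difference by 0.3 kcal/mol (sizes only); eight in ten differences change by 0.6 kcal/mol at most; 272 pairs can be ranked at M06-2X/def2-TZVP, and at ωB97M-V/def2-TZVP the ranking is unchanged in 255, reversed in none and lost, as too close, in 17; this pair was itself counted.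

Given a further pair from this class, estimate the difference at ωB97M-V/def2-TZVP by the one at M06-2X/def2-TZVP; eight times out of ten the two lie within 0.6 kcal/mol; the lower member stays the lower in 255 of 272 pairs that can be ranked; single reaction energies are shifted no more than differences in this class: 0.3 kcal/mol against 0.3 kcal/mol in the median; what is measured is the change of level, not the error of either level.

For this pair the rule is off by 0.1 kcal/mol, a miss within the 0.6 kcal/mol that covers eight pairs in ten; the ranking is the same both times: the acetoxy member lies lower at M06-2X/def2-TZVP and at ωB97M-V/def2-TZVP.

How often such an estimate holds was counted on some computed cases of the class; for further cases it may hold less often.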